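In `CC(C)(C)[C:5]#[CH:6].C[B:8](Cl)[Cl:7]>>CC(C)(C)/[C:5](=[CH:6]/[Cl:7])[B:8](C)Cl` two bonds have to be made, C5-B8 and C6-Cl7, and one has to be broken, B8-Cl7. C5-C6 is a triple bond on the left and a double bond on the right. Cl7 leaves boron and ends on the terminal carbon C6, while boron, still holding its methyl group and its other chlorine, ends on C5, the carbon that bears the tert-butyl group. The step drawn here, read from left to right, is a haloboration of an alkyne, boron and the halogen adding to one side over four centres.

The saddle point of this step and the minima on both sides were optimised at B3LYP-D3(BJ)/def2-SVP in the gas phase. Every other level in this text is a single point on those same geometries. Two questions stay open. What does each change of level do to the barrier of this step? And how high is the barrier at each level? Unless the sentence names something else, read every energy as electronic energy at B3LYP-D3(BJ)/def2-SVP in the gas phase and every barrier as measured from the separated molecules.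

The shifts come up for answer now, beginning with the family that shares its functional with the geometry's own level. Going from B3LYP-D3(BJ)/def2-SVP to B3LYP/6-31G(d)//B3LYP-D3(BJ)/def2-SVP, in electronic energy in the gas phase, raises the barrier, counted from the separated molecules, by 8.9 kcal/mol (this shift includes the effect of dropping the dispersion correction). One further level of that family keeps the basis set of the geometry's own level and leaves the dispersion term aside. For that pair, at B3LYP-D3(BJ)/def2-SVP, in electronic energy, the D3(BJ) dispersion term lowers the barrier, counted from the separated molecules, by 9.7 kcal/mol.

Now a different functional. Going from B3LYP-D3(BJ)/def2-SVP to M06-2X/6-311+G(d,p)//B3LYP-D3(BJ)/def2-SVP, in electronic energy in the gas phase, raises the barrier, counted from the separated molecules, by 4.2 kcal/mol. The remaining two levels share a functional and differ in basis set. With the one, going from B3LYP-D3(BJ)/def2-SVP to ωB97X-D/6-311+G(d,p)//B3LYP-D3(BJ)/def2-SVP, in electronic energy in the gas phase, raises the barrier, counted from the separated molecules, by 4.2 kcal/mol. With the other, going from B3LYP-D3(BJ)/def2-SVP to ωB97X-D/def2-TZVP//B3LYP-D3(BJ)/def2-SVP, in electronic energy in the gas phase, raises the barrier, counted from the separated molecules, by 5.7 kcal/mol.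

That settles what each change does. What, then, are the barriers themselves, taken in the same order? The calculation starts from a barrier of 15.4 kcal/mol above the separated molecules, in electronic energy at B3LYP-D3(BJ)/def2-SVP in the gas phase. The family's next member gives a barrier of 24.3 kcal/mol above the separated molecules, in electronic energy at B3LYP/6-31G(d)//B3LYP-D3(BJ)/def2-SVP in the gas phase. Its remaining member gives a barrier of 25.1 kcal/mol above the separated molecules, in electronic energy at B3LYP/def2-SVP//B3LYP-D3(BJ)/def2-SVP in the gas phase. Next comes a barrier of 19.6 kcal/mol above the separated molecules, in electronic energy at M06-2X/6-311+G(d,p)//B3LYP-D3(BJ)/def2-SVP in the gas phase. The pair that shares a functional opens with a barrier of 19.6 kcal/mol above the separated molecules, in electronic energy at ωB97X-D/6-311+G(d,p)//B3LYP-D3(BJ)/def2-SVP in the gas phase. Its partner has a barrier of 21.1 kcal/mol above the separated molecules, in electronic energy at ωB97X-D/def2-TZVP//B3LYP-D3(BJ)/def2-SVP in the gas phase.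

The same geometries leave one more question: where does the product side stand against the reactant side at each level? The geometry's own level gives a reaction energy of -15.0 kcal/mol between the separate, relaxed molecules of the two sides, in electronic energy at B3LYP-D3(BJ)/def2-SVP in the gas phase. In the same family, the computed step has a reaction energy of -7.6 kcal/mol between the separate, relaxed molecules of the two sides, in electronic energy at B3LYP/6-31G(d)//B3LYP-D3(BJ)/def2-SVP in the gas phase. Its remaining member gives a reaction energy of -6.2 kcal/mol between the separate, relaxed molecules of the two sides, in electronic energy at B3LYP/def2-SVP//B3LYP-D3(BJ)/def2-SVP in the gas phase. Next comes a reaction energy of -10.7 kcal/mol between the separate, relaxed molecules of the two sides, in electronic energy at M06-2X/6-311+G(d,p)//B3LYP-D3(BJ)/def2-SVP in the gas phase. The last pair opens with a reaction energy of -12.4 kcal/mol between the separate, relaxed molecules of the two sides, in electronic energy at ωB97X-D/6-311+G(d,p)//B3LYP-D3(BJ)/def2-SVP in the gas phase. Its partner has a reaction energy of -12.3 kcal/mol between the separate, relaxed molecules of the two sides, in electronic energy at ωB97X-D/def2-TZVP//B3LYP-D3(BJ)/def2-SVP in the gas phase.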